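Take the two molecules as drawn and look at what stands on the reacting atoms. One is `CC(=O)O[C:9]([CH:4]=[CH2:5])=[CH2:8]`, a chain of four carbons with a double bond between C4 and C5 and another between C9 and C8. C5 and C8 are the methylene ends of that chain, and neither carries a substituent. C4 and C9 are the inner carbons. C4 holds one hydrogen, and C9 holds the acetoxy group, joined through its oxygen. Note that C8 is the end next to the acetoxy carbon.

The other molecule is `O=C1OC(=O)[CH:2]=[CH:1]1`, a ring of five atoms. C1 and C2 are joined by a double bond and each carries one hydrogen. Each of them also bears a carbonyl group, and a ring oxygen ties the two carbonyl groups to each other.

What must happen when these two meet? Write it out and you get `CC(=O)O[C:9]([CH:4]=[CH2:5])=[CH2:8].O=C1OC(=O)[CH:2]=[CH:1]1>>CC(=O)O[C:9]1=[CH:4][CH2:5][C@H:1]2C(=O)OC(=O)[C@H:2]2[CH2:8]1`. Two bonds form, C5-C1 and C8-C2. C4-C9 rises to a double bond. C5-C4 drops to a single bond, C9-C8 drops to a single bond, and C1-C2 drops to a single bond. Count the new ring in the drawn product and you pass C5, C1, C2, C8, C9 and C4, six atoms in all. The acetoxy group stays on C9, and the anhydride ring stays attached at C1 and C2.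

So where is the fork? You will find it in the name of the path and in nothing on the bond list. Both paths make the same bonds and are drawn with the same product, `CC(=O)OC1=CC[C@H]2C(=O)OC(=O)[C@H]2C1`, and at each transition state the reacting atoms form a ring of six atoms. One path is called endo, the other exo.

Which of the two should have the lower barrier? The forecaster reasoned that the carbonyl carbons would overlap with C4 and C9 in the endo arrangement. It reasoned that the exo arrangement would lose that overlap. The forecaster thought that the carbonyl dipoles would add an electrostatic attraction on the endo path. The forecaster expected extra dispersion attraction between the two molecules on that path as well. The forecaster expected that the endo path would have the lower barrier.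

What follows is electronic energy at ωB97M-V/def2-TZVP on geometries from B3LYP-D3(BJ)/def2-SVP in the gas phase wherever nothing else is named, with each barrier counted from the separated molecules. The blind forecast that the endo path would have the lower barrier does not hold: the barrier in electronic energy above the separated molecules at ωB97M-V/def2-TZVP//B3LYP-D3(BJ)/def2-SVP in the gas phase on the exo path, 11.8 kcal/mol, and that on the endo path, 11.6 kcal/mol, are about the same.

How wide is the gap between the two? The barrier in electronic energy above the separated molecules at ωB97M-V/def2-TZVP//B3LYP-D3(BJ)/def2-SVP in the gas phase of the endo path and that of the exo path lie 0.2 kcal/mol apart, which counts as about the same. Where does that leave the fork? The endo path and the exo path lie too close to name a winner.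

Now turn from the energies to the transition states themselves, and keep your eye on the two forming bonds. The bond orders are of Wiberg's kind, in the IAO basis, at B3LYP-D3(BJ)/def2-SVP. How far along the reaction does each path stand at its saddle point? The transition state is early in both paths. And how do the two paths compare in bond progress? The two paths are about the same in the mean share of their change in bond order that the two forming bonds have made, the share of its change in bond order that C5-C1 has made and the share of its change in bond order that C8-C2 has made, all at the transition state.

Where, then, do the two transition states differ? Look at the balance between C5-C1 and C8-C2 on each path. The synchronicity at the endo transition state, 0.85, is smaller than that at the exo transition state, 0.98. And the two forming bonds on the exo path, taken one by one? At the exo transition state, C8-C2 and C5-C1 are about equally far along.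

Go on now to the product side of each path. The reaction energy in electronic energy between the separate, relaxed molecules of the two sides at ωB97M-V/def2-TZVP//B3LYP-D3(BJ)/def2-SVP in the gas phase on the endo path, -50.0 kcal/mol, is lower than that on the exo path, -48.3 kcal/mol.

What do the two barriers come to at the level that supplied the geometries? The barrier in electronic energy above the separated molecules at B3LYP-D3(BJ)/def2-SVP in the gas phase on the exo path, 6.1 kcal/mol, is higher than that on the endo path, 4.3 kcal/mol.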